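Start with what sits on the reacting atoms. In `CC[CH:8]=[N+:2]=[N-:5]` the carbon C8 carries one hydrogen and an ethyl group. It is joined by a double bond to N2, and N2 is joined by a double bond to the end atom N5. N2 has the formal plus charge and N5 the formal minus charge. In `CC[C:6]#[CH:3]` the triple bond runs between C6, which carries the second ethyl group, and C3, which carries a hydrogen. Ethyl groups and hydrogens are all that stand beside the reacting atoms. The reaction as drawn is `CC[CH:8]=[N+:2]=[N-:5].CC[C:6]#[CH:3]>>CC[C@@H:8]1[N:2]=[N:5][CH:3]=[C:6]1CC`.

The step drawn here, read from left to right, is a 1,3-dipolar cycloaddition of a diazo compound to an alkyne.

Read the drawing from left to right. The new bonds are C8-C6 and N5-C3. C8-N2 drops to a single bond. C6-C3 is a triple bond on the left and a double bond on the right. The product as drawn has a five-membered ring and carries no formal charges. In that ring the two ethyl groups stand on the neighbouring atoms C8 and C6, C3 keeps its hydrogen next to N5, and C8 is a stereocentre, drawn as one configuration. What I want from the calculation is a position and a height on this path.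

A word on the numbers: unless something else is named, barriers are counted from the complex of the two partners and given in electronic energy, in the gas phase, at B3LYP-D3(BJ)/def2-SVP. The charges are IAO charges and the bond orders are of Wiberg's kind, in the IAO basis.

Where does the transition state lie? The transition state comes at 32% of the stretch of the path in which the bonds change. The atoms to watch there are C8 and C6 on one side, N5 and C3 on the other. The point at 32% of the stretch of the path in which the bonds change has an electronic energy at B3LYP-D3(BJ)/def2-SVP in the gas phase of 16.2 kcal/mol above the complex of the two partners, with 2.27 Å for C8-C6 (bond order 0.29), 2.32 Å for N5-C3 (0.26).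

How high is the climb? The calculation gives a barrier of 16.2 kcal/mol at B3LYP-D3(BJ)/def2-SVP in the gas phase, in electronic energy, above the complex of the two partners. Beside it stands a barrier of 18.5 kcal/mol at ωB97M-V/def2-TZVP//B3LYP-D3(BJ)/def2-SVP in the gas phase, in electronic energy, above the complex of the two partners.

How early or late is this transition state? At the transition state the two forming bonds stand, on average, at 26% of their change in bond order; under 40% counts as early and over 60% as late, so it is early; the per cent of the stretch measures something else, the place on the way. The path has a single stage.

Now look again at the two new bonds, C8-C6 and N5-C3. The point at 97% of the stretch of the path in which the bonds change has an electronic energy at B3LYP-D3(BJ)/def2-SVP in the gas phase of 40.1 kcal/mol below the complex of the two partners, with 1.57 Å for C8-C6 (bond order 0.97), 1.57 Å for N5-C3 (1.00).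

At 97% of that stretch the path is not yet at its end: the energy there lies 12.3 kcal/mol above the minimum at the product end of the path. In the calculation the step has a -52.4 kcal/mol reaction energy at B3LYP-D3(BJ)/def2-SVP in the gas phase, in electronic energy, between the minima at the two ends of the path.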